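I read the groups off the drawing: `F/[CH:1]=[CH:5]/[CH:8]=[CH2:9].c1cc(C[CH:3]=[O:7])ccn1>>F[C@@H:1]1[CH:5]=[CH:8][CH2:9][C@H:3](Cc2ccncc2)[O:7]1`. Fluorine sits on C1, at one end of the diene. C9, at the other end, is a methylene end with no group on it. C3 is the aldehyde carbon, double-bonded to O7. C3 also bears a methylene group linked to a pyridine ring. I count two bonds that form: C9-C3 and C1-O7. C5-C8 rises to a double bond. C1-C5, C8-C9 and C3-O7 each drop to a single bond. The product ring has six atoms.

The step drawn here, read from left to right, is a hetero-Diels-Alder reaction of a diene with a heterodienophile.

From the structures alone, a forecaster would reason like this. The forecaster reasoned that the pyridine ring stood too far away to conjugate with the carbonyl. The aldehyde should then act as an unactivated carbonyl partner. The forecaster expected such a partner to react reluctantly without an acid catalyst. Fluorine on C1 was thought to do little for the rate. For the whole step, two new sigma bonds would come at the expense of two pi bonds. The strong carbonyl pi bond should cap the energy released. The lost diene conjugation should weigh against the gains too.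

Now I need numbers, so I fix the convention: unless something else is named, barriers are counted from the separated molecules and given in electronic energy, in the gas phase, at ωB97M-V/def2-TZVP//B3LYP-D3(BJ)/def2-SVP. The step faces a barrier of 19.8 kcal/mol at ωB97M-V/def2-TZVP//B3LYP-D3(BJ)/def2-SVP in the gas phase, in electronic energy, above the separated molecules. On the climb itself, the blind forecast of 29.0 kcal/mol for the barrier in electronic energy above the separated molecules at ωB97M-V/def2-TZVP//B3LYP-D3(BJ)/def2-SVP in the gas phase proved 9.2 kcal/mol too high.

Next I ask where the count starts. A second starting point gives a barrier of 23.3 kcal/mol at ωB97M-V/def2-TZVP//B3LYP-D3(BJ)/def2-SVP in the gas phase, in electronic energy, above the complex of the two partners. Counted from the complex of the two partners the barrier in electronic energy at B3LYP-D3(BJ)/def2-SVP in the gas phase is 5.8 kcal/mol higher than counted from the separated molecules. The depth of the complex is no sharp number here: in a double-zeta basis close partners borrow each other's basis functions, and that lowers both the complex and the transition state by a few kcal/mol against the separated molecules.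

Now I keep the geometries and change the level alone. With the saddle point and the minima on both sides kept as optimised at B3LYP-D3(BJ)/def2-SVP, the barrier in electronic energy above the separated molecules in the gas phase comes to 13.7 kcal/mol at B3LYP-D3(BJ)/def2-SVP, 18.4 kcal/mol at M06-2X/6-311+G(d,p), 19.4 kcal/mol at ωB97X-D/6-311+G(d,p), 20.8 kcal/mol at ωB97X-D/def2-TZVP and 19.8 kcal/mol at ωB97M-V/def2-TZVP. I take the shifts from the geometry's own level one at a time. From B3LYP-D3(BJ)/def2-SVP to M06-2X/6-311+G(d,p)//B3LYP-D3(BJ)/def2-SVP the barrier, counted from the separated molecules, rises by 4.7 kcal/mol; both barriers are in electronic energy in the gas phase. The next comparison has the same form. From B3LYP-D3(BJ)/def2-SVP to ωB97X-D/6-311+G(d,p)//B3LYP-D3(BJ)/def2-SVP the barrier, counted from the separated molecules, rises by 5.7 kcal/mol; both barriers are in electronic energy in the gas phase. One more remains. From B3LYP-D3(BJ)/def2-SVP to ωB97X-D/def2-TZVP//B3LYP-D3(BJ)/def2-SVP the barrier, counted from the separated molecules, rises by 7.1 kcal/mol; both barriers are in electronic energy in the gas phase.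

I turn to the solvents last. The first comes with two models. Going from the gas phase to a conductor-like polarizable continuum model of toluene at B3LYP-D3(BJ)/def2-SVP, in electronic energy, raises the barrier, counted from the separated molecules, by 1.5 kcal/mol, and going from the gas phase to the SMD (solvation model based on density) continuum model of toluene at B3LYP-D3(BJ)/def2-SVP, in electronic energy, raises the barrier, counted from the separated molecules, by 1.5 kcal/mol. The second gets the same two treatments. Going from the gas phase to a conductor-like polarizable continuum model of acetonitrile at B3LYP-D3(BJ)/def2-SVP, in electronic energy, raises the barrier, counted from the separated molecules, by 2.7 kcal/mol, and going from the gas phase to the SMD (solvation model based on density) continuum model of acetonitrile at B3LYP-D3(BJ)/def2-SVP, in electronic energy, raises the barrier, counted from the separated molecules, by 2.5 kcal/mol.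

Now I follow the step to its end. The path closes with a -30.1 kcal/mol reaction energy at ωB97M-V/def2-TZVP//B3LYP-D3(BJ)/def2-SVP in the gas phase, in electronic energy, between the minima at the two ends of the path. The geometry's own level gives a -27.7 kcal/mol reaction energy at B3LYP-D3(BJ)/def2-SVP in the gas phase, in electronic energy, between the minima at the two ends of the path. The relaxed molecules give a -36.1 kcal/mol reaction energy at ωB97M-V/def2-TZVP//B3LYP-D3(BJ)/def2-SVP in the gas phase, in electronic energy, between the separate, relaxed molecules of the two sides. The blind forecast of -19.0 kcal/mol for the reaction energy in electronic energy between the separate, relaxed molecules of the two sides at ωB97M-V/def2-TZVP//B3LYP-D3(BJ)/def2-SVP in the gas phase proved 17.1 kcal/mol too high.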